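The forecaster had the drawing of the step, the bonds that change, the level of theory, the medium and the question; it had no number from the calculation. Hidden from it were every energy, every length and every bond order along the path. The drawing is this: `C[C:2](C)=[S+:9][O-:3].C[C:4]#[C:7]c1ccco1>>C[C:2]1(C)[S:9][O:3][C:4](C)=[C:7]1c1ccco1`. As drawn, from left to right, this step is a 1,3-dipolar cycloaddition of a sulfine (a thiocarbonyl oxide) to an alkyne. Partner A is `C[C:2](C)=[S+:9][O-:3]`, which bears C2, O3 and S9, and partner B is `C[C:4]#[C:7]c1ccco1`, which bears C4 and C7.

In partner A, C2 carries two methyl groups and is drawn with a double bond to S9. S9 bears the formal positive charge, and O3 bears the formal negative charge. In partner B, C4 carries a methyl group, C7 carries a furan ring, and a triple bond joins the two carbons. Two bonds form, C2-C7 and O3-C4. The product is a five-membered ring running through C2, S9, O3, C4 and C7, and it is drawn with a single bond at C2-S9 and a double bond at C7-C4.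

The forecaster reasoned that C2 was the softer end of partner A and carried the bulk of the frontier-orbital amplitude. The bond from C2 to C7 should therefore be the more advanced of the two. The oxygen end was thought to be hard and only weakly nucleophilic toward a neutral alkyne carbon, so the bond from O3 to C4 should stay noticeably longer at the saddle point. The furan ring on C7 was expected to stabilise whatever partial charge or radical character developed there. The two methyl groups on C2 should in turn keep the bond to C7 somewhat longer than in a case without them. The forecaster concluded with one length for each forming bond. Both bonds should be partly made at the transition state, and the forecaster pictured it in a central position along the path. The forecaster judged alkynes to be slower partners than the corresponding alkenes, because their in-plane pi bond was tighter. The forecaster assumed that sulfines were dipoles of middling reactivity and that part of the entropic cost was already paid in the preformed complex. The forecaster concluded with one figure for the free-energy barrier above the complex.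

The calculation takes up these questions one at a time, beginning with the geometry. The saddle point between the partners has a single imaginary frequency of 435i cm-1, and along the path the bonds change in one stage. Of the stretching of the two forming bonds in the imaginary mode, C2-C7 makes up 47%. The optimised structure has a C2-C7 distance of 2.35 Å at the transition state. The forecast of 2.25 Å for C2-C7 came out 0.10 Å too short, which counts as a hit. The oxygen side of the ring has an O3-C4 distance of 2.02 Å. The forecast of 2.45 Å for O3-C4 came out 0.43 Å too long. The path ends with a C2-C7 distance of 1.53 Å at the product end of the path and an O3-C4 distance of 1.36 Å.

Bond orders give a second view of the same saddle point. The bond orders are of Wiberg's kind, in the IAO basis and the charges are IAO charges, at B3LYP-D3(BJ)/def2-SVP. The bond order of C2-C7 at the transition state, 0.28, is smaller than that of O3-C4, 0.35. The bonds within the two partners show C2-S9 with a bond order of 1.31 at the transition state, C7-C4 with a bond order of 2.32 and S9-O3 with a bond order of 1.11. In terms of change, C2-C7 stands at 29% of its change in bond order, and O3-C4 stands at 32% of its change in bond order. The two forming bonds have made 31% of their change in bond order on average, with a synchronicity of 0.94 at the transition state. O3-C4 and C2-C7 are about equally far along at the transition state. The forecast that C2-C7 would be the more advanced of the two does not hold. Along the path as a whole, the blind forecast that the transition state would be central does not hold: the transition state is early.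

The frontier orbitals offer two pairings across the partners. The gap from the HOMO of partner A to the LUMO of partner B at B3LYP-D3(BJ)/def2-SVP, 5.8 eV, is larger than the gap from the HOMO of partner B to the LUMO of partner A at B3LYP-D3(BJ)/def2-SVP, 4.1 eV.

The energies come next. Energies are given in free energy (harmonic, 1 M) at B3LYP-D3(BJ)/def2-TZVP//B3LYP-D3(BJ)/def2-SVP in the gas phase, unless something else is named, and a barrier is counted from the complex of the two partners. Reaching the geometry of the saddle point carries a cost on each side. The electronic distortion energy of partner B at B3LYP-D3(BJ)/def2-SVP in the gas phase, 13.7 kcal/mol, is smaller than that of partner A, 15.0 kcal/mol. Against that cost stands an electronic interaction energy of -15.8 kcal/mol between the two distorted partners at the transition state at B3LYP-D3(BJ)/def2-SVP in the gas phase. Over the full step the calculation gives a reaction energy of -25.9 kcal/mol in free energy (harmonic, 1 M) between the minima at the two ends of the path at B3LYP-D3(BJ)/def2-TZVP//B3LYP-D3(BJ)/def2-SVP in the gas phase. The electronic profile has a barrier in electronic energy above the separated molecules at B3LYP-D3(BJ)/def2-SVP in the gas phase that comes to 13.0 kcal/mol. The free-energy profile has a barrier in free energy (harmonic, 1 M) above the complex of the two partners at B3LYP-D3(BJ)/def2-TZVP//B3LYP-D3(BJ)/def2-SVP in the gas phase that comes to 31.2 kcal/mol. The blind forecast of 24.0 kcal/mol for the barrier in free energy (harmonic, 1 M) above the complex of the two partners at B3LYP-D3(BJ)/def2-TZVP//B3LYP-D3(BJ)/def2-SVP in the gas phase came out 7.2 kcal/mol too low.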